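The ring of atoms in which the bonds change is to be read from the reaction as drawn, `FC(F)(F)[C@@H:4]([CH:8]=[CH2:2])[O:6][C:1]#[N:5]>>FC(F)(F)/[CH:4]=[CH:8]\[CH2:2][N:5]=[C:1]=[O:6]`. At the saddle point the reacting atoms form a ring of six, and going round it they are C1, N5, C2, C8, C4 and O6. As drawn, from left to right, this step is a [3,3]-sigmatropic rearrangement of an allylic cyanate or thiocyanate to an isocyanate or isothiocyanate.

What is the starting molecule? `[CH2:2]=[CH:8][C@@H:4]([O:6][C:1]#[N:5])C(F)(F)F` is an allylic cyanate. O6 is bonded to C4 on one side and to C1 on the other, and C1 carries N5 through a triple bond, so O6 bears a cyano group. C4 is the stereocentre of the molecule. Beside O6 it bears one hydrogen, the trifluoromethyl group and C8. C8 is joined by a double bond to C2, the methylene end of the vinyl group.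

What does the step make of it? The product `[O:6]=[C:1]=[N:5][CH2:2]/[CH:8]=[CH:4]\C(F)(F)F` is an allylic isocyanate. N5 now stands on C2, which keeps its two hydrogens. C1 lies between N5 and O6, with a double bond to each. The carbon chain still runs C2, C8, C4, but its double bond now lies between C8 and C4, and C4 is a stereocentre no longer.

Which bonds change? One bond forms and one breaks. N5-C2 forms, joining the nitrogen of the cyano group to the methylene end. O6-C4 breaks, parting the oxygen from the carbon that bears the trifluoromethyl group. Four further bonds change their order in the same step. C1-O6 rises to a double bond, and so does C4-C8. C8-C2 drops to a single bond. N5-C1 is triple as drawn in the reactant and double as drawn in the product.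

What stands at the reacting atoms? Of the six, C4 alone bears a group other than hydrogen from outside the set, and that group is the trifluoromethyl group. C8 bears one hydrogen and C2 bears two, while C1, N5 and O6 bear neither hydrogen nor any other group. The trifluoromethyl group stays on C4 throughout, so in the product it stands directly on the new double bond.

How far a bond has come means the share that it has made of its change in Wiberg bond order between the path's two ends; energies are electronic, at B3LYP-D3(BJ)/def2-SVP, in the gas phase, counted from the minimum at the reactant end of the path. This step's barrier is 14.9 kcal/mol and its reaction energy -33.5 kcal/mol. The saddle point in numbers: N5-C2 2.38 Å (bond order 0.20) and O6-C4 1.98 Å (bond order 0.37).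

On the mean the two forming and breaking bonds have come 38% of their way at the saddle point; the 162 steps of its class computed alike show a median of 38%, eight of ten between 34% and 41%: this step lies inside that span. Up to a reaction energy of -29.8 kcal/mol, their median, these steps make up the more downhill half, with saddle points at a median of 36%; the other half at 40%: in this class the bonds have come less far at the saddle points of the more downhill steps; this step is of the more downhill half. Beside two other classes computed alike, from the most downhill on, each with its median reaction energy and the median of how far the bonds have come at its saddle points: 145 steps of the kind a 1,3-dipolar cycloaddition of an azide to an alkyne: -66.6 kcal/mol, 22%; this step's own class, 162 steps: -29.8 kcal/mol, 38%; 71 steps of the kind a 1,3-dipolar cycloaddition of nitrous oxide to an alkene: +0.9 kcal/mol, 42%. In this step's class the bonds have come within 4 points of the class's median in eight of ten or more of the steps: so much to allow for on a next step of the class; less far the more downhill that next step is. At the more reliable ωB97M-V/def2-TZVP the median reaction energy for the 1,3-dipolar cycloaddition of nitrous oxide to an alkene would be about -5 kcal/mol in place of +0.9 kcal/mol, so over half of the steps counted for it are downhill, not uphill.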